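Take this step and ask which bonds between the labelled atoms have to be made and broken: `COC(OC)[C:7]([C:4](C)=[CH2:3])=[N+:2]=[N-:8]>>COC(OC)[C:7]1=[C:4](C)[CH2:3][N:8]=[N:2]1`. The step drawn here, read from left to right, is a 1,5-electrocyclisation of a vinyldiazo compound to a 3H-pyrazole.

What stands on the left? An open-chain molecule: C7 carries a diazo group, with N2 as its central nitrogen and N8 as its terminal nitrogen, and C7 is also joined to the vinyl unit of C4 and C3. Formally, N2 bears a positive charge and N8 a negative one. What stands on the right? A neutral five-membered ring with two adjacent nitrogens. You have one molecule on each side, and the two are isomers, built from the same atoms.

Which bond is new? C3-N8 forms, tying the terminal nitrogen to the methylene end of the vinyl unit. And what becomes of the carbon-carbon double bond? C3-C4 drops to a single bond, while C4-C7 rises to a double bond. The bond from C7 to the central nitrogen is drawn double on the left and single on the right, and both formal charges are gone in the ring. What sits at the reacting atoms? C3 carries two hydrogens, C4 a methyl group and C7 a dimethoxymethyl group.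

The level is B3LYP-D3(BJ)/def2-SVP in the gas phase, for geometries and harmonic frequencies too; a reaction energy here is the product side's energy less the reactant side's, taken between the reactant and the product, each at its lowest located minimum; in this class one molecule becomes another; each species counts as an ideal gas at 1 atm, 298.15 K. The correction of this step is +0.9 kcal/mol: its reaction energy is -7.1 kcal/mol in electronic energy and -6.2 kcal/mol in free energy. The number of molecules stays the same, so translation and nearly all rotation carry over: the entropy term alone comes to +0.5 kcal/mol; the remaining +0.4 kcal/mol of the correction comes from zero-point energy and thermal enthalpy. For the 14,077 computed steps of whatever class in which one molecule becomes another, the largest with 26 non-hydrogen atoms, the median correction is 0.0 kcal/mol, four in five from -1.7 kcal/mol to +2.8 kcal/mol; where no class is known, nothing is added to the electronic reaction energy; keep a margin of 2.8 kcal/mol. Set apart as this class, 97 counted steps show a median correction of +1.8 kcal/mol, with +1.0 kcal/mol to +2.4 kcal/mol for four in five; the step told here stands under that range. The class's rule gives a further step's reaction energy in free energy as its electronic reaction energy plus 1.8 kcal/mol, give or take 0.8 kcal/mol, as far as that range reaches from the median; both margins are on the correction between the two kinds of energy, neither on the level's own error. Worked on this step, the rule by the count of molecules keeps -7.1 kcal/mol; computed: -6.2 kcal/mol; 0.9 kcal/mol apart, inside the count's margin of 2.8 kcal/mol. The class's rule on this step: -7.1 kcal/mol plus 1.8 kcal/mol gives -5.3 kcal/mol, 0.9 kcal/mol from the computed -6.2 kcal/mol, outside the class's margin of 0.8 kcal/mol; of the two rules neither lands nearer.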